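Groups first, in the drawing `FC(F)(F)[C:1]([CH:5]=[CH2:8])=[O:3].C1CO[CH:4]=[CH:2]C1>>FC(F)(F)[C:1]1=[CH:5][CH2:8][C@H:4]2OCCC[C@H:2]2[O:3]1`: a trifluoromethyl group sits on the carbonyl carbon C1, and a ring oxygen sits on C4 of the alkene partner. As drawn, from left to right, this step is a hetero-Diels-Alder reaction of a heterodiene with an alkene.

On the left stand two molecules. One is a ketone: C1 carries the carbonyl oxygen O3, the trifluoromethyl group and a vinyl group, whose inner carbon C5 bears one hydrogen and whose outer carbon C8 is a methylene end. The other is dihydropyran, a six-membered ring with one oxygen in it. Its double bond joins C4 and C2; C4 bears the ring oxygen and one hydrogen, and C2 bears a ring methylene group and one hydrogen. On the right stands one molecule, a bicycle of two fused six-membered rings, each with one oxygen in it. The new bonds are C8-C4 and O3-C2. C5-C1 rises to a double bond, which makes it the one double bond of the product. C8-C5, C1-O3 and C4-C2 each drop to a single bond. C4 and C2 are drawn as stereocentres, each with one hydrogen.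

Reaction energies are differences between the separate, relaxed molecules of the two sides; the energies are electronic, in the gas phase; the geometries come from B3LYP-D3(BJ)/def2-SVP and stay the same at both levels. This step's reaction energy reads -27.4 kcal/mol at B3LYP/def2-SVP and -34.5 kcal/mol at B3LYP-D3(BJ)/def2-SVP; the shift is -7.1 kcal/mol. Within the class, over 174 counted steps, the same change of level shifts the reaction energy by -6.8 kcal/mol in the median, by -8.8 kcal/mol to -5.6 kcal/mol in eight of ten; among those counted, this step lies inside that span. Given a further step of the class, its reaction energy at B3LYP/def2-SVP less 6.8 kcal/mol stands for the one at B3LYP-D3(BJ)/def2-SVP, give or take 2.0 kcal/mol, as far as that span reaches from the median; what the margin covers is the shift's spread among the counted steps, not the error of either level. On this step: -27.4 kcal/mol less 6.8 kcal/mol gives -34.2 kcal/mol; at B3LYP-D3(BJ)/def2-SVP the calculation gives -34.5 kcal/mol; the difference, 0.3 kcal/mol, is inside the margin.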